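`O=C1CC[N+:4](=[CH2:6])[N-:3]1.C[C:8]#[C:2]C=O`

Look at the left-hand molecule on the board, and you see a five-membered ring. Its nitrogen N4 carries a positive formal charge and a double bond out of the ring to the methylene carbon C6. Right next to it, N3 carries a negative formal charge, and N3 is also bonded to the ring's carbonyl carbon. Two ring methylene groups link that carbonyl carbon back to N4. Now take the right-hand molecule, a chain with a triple bond between C2 and C8. An aldehyde group stands on C2, and a methyl group stands on C8. Here is the whole reaction: `O=C1CC[N+:4](=[CH2:6])[N-:3]1.C[C:8]#[C:2]C=O>>C[C:8]1=[C:2](C=O)[CH2:6][N:4]2CCC(=O)[N:3]21`. As drawn, from left to right, this step is a 1,3-dipolar cycloaddition of an azomethine imine to an alkyne.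

Read the right-hand side of that arrow with me. The product holds two five-membered rings that share both nitrogen atoms. Two bonds form, C6-C2 and N3-C8. C6-N4 drops to a single bond, and C2-C8, a triple bond on the left, is a double bond on the right. The aldehyde group stays on C2 and the methyl group stays on C8. Both formal charges are gone on the right.

You now have the atoms to watch, so let us walk the path from the reactant end to the product end. Two conventions come along with us. Unless the sentence names something else, read every energy as electronic energy at B3LYP-D3(BJ)/def2-SVP in the gas phase and every barrier as measured from the complex of the two partners. Bond orders are Wiberg bond orders in the IAO basis and charges are IAO charges.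

Watch C6 with C2, and N3 with C8. 3% of the way along the stretch of the path in which the bonds change, the electronic energy at B3LYP-D3(BJ)/def2-SVP in the gas phase lies 8.5 kcal/mol above the complex of the two partners; C6-C2 measures 2.62 Å (bond order 0.07), N3-C8 measures 2.66 Å (0.06).

Where does the transition state lie? The transition state is reached at 34% of the stretch of the path in which the bonds change. How high is it? The calculation gives a 14.4 kcal/mol barrier in electronic energy above the complex of the two partners at B3LYP-D3(BJ)/def2-SVP in the gas phase. Beside that stands a 16.6 kcal/mol barrier in electronic energy above the complex of the two partners at ωB97M-V/def2-TZVP//B3LYP-D3(BJ)/def2-SVP in the gas phase. How far have the bond changes come there? Judged by how far the bond changes have come at the transition state, 27% on average (under 40% early, over 60% late), the transition state is early; the per cent of the stretch says where it lies on the way, which is another measure.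

Do C6-C2 and N3-C8 change together, or one after the other? Along the path N3-C8 lags behind C6-C2. Give C6-C2 and N3-C8 each a place on the path. C6-C2 reaches half of its change at 42% of the stretch of the path in which the bonds change, and N3-C8 reaches half of its change at 66% of that stretch. Along the path the bonds change in one stage.

Now look again at the pairs C6 with C2 and N3 with C8. 74% of the way along the stretch of the path in which the bonds change, the electronic energy at B3LYP-D3(BJ)/def2-SVP in the gas phase lies 9.5 kcal/mol below the complex of the two partners; C6-C2 measures 1.58 Å (bond order 0.91), N3-C8 measures 1.92 Å (0.68). From the point at 74% of that stretch the energy has 44.5 kcal/mol yet to fall to the minimum at the product end of the path. The step as a whole has a -54.0 kcal/mol reaction energy in electronic energy between the minima at the two ends of the path at B3LYP-D3(BJ)/def2-SVP in the gas phase.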